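`C[C:2](=[O:1])[C:4](c1cccnc1)=[C:6]=[O:10].C[CH:5]=[O:3]>>C[C:2]1=[C:4](c2cccnc2)[C:6](=[O:10])[O:3][C@@H:5](C)[O:1]1`

`CC(C)C[C:4]([C:2](C)=[O:1])=[C:6]=[O:10].C[CH:5]=[O:3]>>CC(C)C[C:4]1=[C:2](C)[O:1][C@@H:5](C)[O:3][C:6]1=[O:10]`

Read from left to right, both reactions drawn here are of one class: each is a [4+2] cycloaddition of an alpha-oxoketene with a carbonyl compound to a 1,3-dioxin-4-one.

The 3-pyridyl member and the isobutyl member share their aldehyde partner and their reacting atoms. In each, acetaldehyde supplies C5, which carries a methyl group and a hydrogen and is doubly bonded to O3. The other molecule in each is an alpha-oxoketene: an acetyl group, with C2 doubly bonded to O1 and carrying a methyl group, stands on C4, and C4 is doubly bonded to C6, which is in turn doubly bonded to O10. Two bonds form in both reactions, O1-C5 and C6-O3, and no bond breaks. C5-O3 drops to a single bond, O1-C2 drops to a single bond, C4-C6 drops to a single bond, and C2-C4 rises to a double bond. O10 stays on C6 as the carbonyl oxygen outside the ring. The one group that differs stands on C4: the 3-pyridyl group in the 3-pyridyl member, the isobutyl group in the isobutyl member. C4 receives neither new bond; it is directly bonded to C6, an atom of the new bond C6-O3, and it ends as one end of the ring's carbon-carbon double bond. Each product is a six-membered ring with two ring oxygen atoms, a methyl group on each of two ring carbons, and a carbonyl group.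

Either member's barrier starts from the separated molecules; the kind of energy and the medium stay the same throughout: electronic energy, in the gas phase; at 1.0 kcal/mol or less a gap counts as too close to call; the geometries come from B3LYP-D3(BJ)/def2-SVP for both levels.

At M06-2X/def2-TZVP one finds a barrier of 7.6 kcal/mol for the 3-pyridyl member and of 8.9 kcal/mol for the isobutyl member: the 3-pyridyl member has the lower barrier, by 1.3 kcal/mol.

For the 3-pyridyl member the barrier at ωB97M-V/def2-TZVP is 5.5 kcal/mol, for the isobutyl member it is 7.1 kcal/mol: the two lie 1.6 kcal/mol apart, and the 3-pyridyl member has the lower barrier.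

The change from M06-2X/def2-TZVP to ωB97M-V/def2-TZVP moves the 3-pyridyl member's barrier by -2.1 kcal/mol and the isobutyl member's by -1.8 kcal/mol; the gap between the two, counted as the isobutyl member's barrier less the 3-pyridyl member's, changes from +1.3 kcal/mol to +1.6 kcal/mol, by 0.3 kcal/mol.

Across 628 counted pairs of 377 reactions in this class, a gap moves by 0.3 kcal/mol in the median where a barrier moves by 1.3 kcal/mol (sizes alone), and by 0.6 kcal/mol or less in eight pairs of ten; 302 of the pairs have a gap that is called at M06-2X/def2-TZVP: at ωB97M-V/def2-TZVP the order is kept in 245 of these, turned round in none and too close to call in 57; this pair is among those counted.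

With a further pair of the class in view, the estimate of the gap at ωB97M-V/def2-TZVP is the gap at M06-2X/def2-TZVP, to within 0.6 kcal/mol in eight cases of ten; the barriers themselves move at least twice as far: 1.3 kcal/mol in the median against 0.3 kcal/mol; how true either level is lies outside these numbers.

This pair's own move of the gap, 0.3 kcal/mol, lies within the 0.6 kcal/mol that covers eight cases of ten; and the order stands: the lower barrier is the 3-pyridyl member's at M06-2X/def2-TZVP and at ωB97M-V/def2-TZVP.

How often such an estimate holds was counted on some computed cases of the class; for further cases it may hold less often.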